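`CC(=O)/[CH:6]=[N+:9](/C)[O-:2].CN(C)C(=O)[CH:1]=[CH2:7]`

Two bonds have to be made, C6-C7 and O2-C1, in `CC(=O)/[CH:6]=[N+:9](/C)[O-:2].CN(C)C(=O)[CH:1]=[CH2:7]>>CC(=O)[C@@H:6]1[N:9](C)[O:2][C@H:1](C(=O)N(C)C)[CH2:7]1`. The step drawn here, read from left to right, is a 1,3-dipolar cycloaddition of a nitrone to an alkene. Nothing is drawn as cut outright. What gives way is two double bonds: C6-N9 drops to a single bond, and C7-C1 drops to a single bond.

Take nothing on trust and check the atoms one by one. In the nitrone, C6 bears one hydrogen and an acetyl group and is doubly bonded to N9. N9 carries a methyl group and the formal positive charge, and O2, bonded to N9, carries the formal negative charge. In the alkene, C7 is a methylene end and C1 carries the dimethylcarbamoyl group.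

Now read the other side of the arrow. C6 is bonded to C7, C7 to C1, C1 to O2, O2 to N9 and N9 back to C6: a ring of five atoms, with both formal charges gone. The acetyl group stays on C6, the dimethylcarbamoyl group on C1 and the methyl group on N9. The transition state at issue is the exo one, with the dimethylcarbamoyl group as reference group.

The drawing leaves open where that transition state lies and how high it stands. Unless something else is named, an energy here is an electronic energy at B3LYP-D3(BJ)/def2-SVP in the gas phase and a barrier is counted from the complex of the two partners. By bond order is meant the Wiberg bond order in the IAO basis, by charge the IAO charge.

How far apart are C6 and C7, and O2 and C1, at the first point worth checking? At 25% of the stretch of the path in which the bonds change, the electronic energy at B3LYP-D3(BJ)/def2-SVP in the gas phase is 7.6 kcal/mol above the complex of the two partners, with C6-C7 at 2.44 Å (bond order 0.14), O2-C1 at 2.40 Å (0.12).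

Where, along the stretch in which C6-C7 and O2-C1 form, does the transition state lie? The transition state comes at 51% of the stretch of the path in which the bonds change. And how far have C6-C7 and O2-C1 got by bond order there? The two forming bonds have made 41% of their change in bond order at the transition state, on average: by that measure (under 40% early, over 60% late) it is central; where it lies on the way, in per cent of the stretch, is another measure.

How high is that transition state? The path has a barrier that comes to 12.5 kcal/mol above the complex of the two partners, in electronic energy at B3LYP-D3(BJ)/def2-SVP in the gas phase. Beside it stands a barrier that comes to 15.8 kcal/mol above the complex of the two partners, in electronic energy at ωB97M-V/def2-TZVP//B3LYP-D3(BJ)/def2-SVP in the gas phase. Along the path the bonds change in one stage.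

Back to the atoms themselves: how close are C6 and C7, and O2 and C1, once the transition state lies behind them? At 76% of the stretch of the path in which the bonds change, the electronic energy at B3LYP-D3(BJ)/def2-SVP in the gas phase is 2.3 kcal/mol above the complex of the two partners, with C6-C7 at 1.71 Å (bond order 0.83), O2-C1 at 1.93 Å (0.61). The path goes on beyond the point at 76% of that stretch: the energy there is still 20.4 kcal/mol above the minimum at the product end of the path. The calculation gives a reaction energy that comes to -18.1 kcal/mol between the minima at the two ends of the path, in electronic energy at B3LYP-D3(BJ)/def2-SVP in the gas phase.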